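`O=[C:3]=[C:1](Cl)Cl.CCC[C:7]#[C:4]C`

How much does the barrier of this one step depend on the level of theory?

Let us begin with the drawing. In the first molecule, C1 carries two chlorine atoms and is doubly bonded to C3, which is also doubly bonded to oxygen. In the second, C4 carries a methyl group, C7 carries a propyl chain, and C4-C7 is a triple bond. The reaction as drawn is `O=[C:3]=[C:1](Cl)Cl.CCC[C:7]#[C:4]C>>CCC[C:7]1=[C:4](C)[C:3](=O)[C:1]1(Cl)Cl`.

As drawn, from left to right, this step is a [2+2] cycloaddition of a ketene with an alkyne to a cyclobutenone.

Two bonds form, C1-C7 and C3-C4. C1-C3 drops to a single bond, and C4-C7 drops to a double bond. In the product, C7 stands next to the carbon with the two chlorines, and C4 stands next to the carbonyl carbon C3.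

The saddle point and the minima on both sides were optimised at B3LYP-D3(BJ)/def2-SVP. Each of the other levels here is a single point on those geometries. That leaves three questions for you to keep in mind. How high is the barrier at each level? What does the reaction energy come to? How far does each single point stand from the geometry's own level?

What follows is electronic energy at B3LYP-D3(BJ)/def2-SVP in the gas phase, with each barrier counted from the separated molecules, wherever nothing else is named. Our starting value is a barrier of 3.9 kcal/mol above the separated molecules, in electronic energy at B3LYP-D3(BJ)/def2-SVP in the gas phase.

Now take the single points one at a time. The first brings a barrier of 3.5 kcal/mol above the separated molecules, in electronic energy at PBE0-D3(BJ)/def2-TZVP//B3LYP-D3(BJ)/def2-SVP in the gas phase. Next comes a barrier of 9.9 kcal/mol above the separated molecules, in electronic energy at ωB97M-V/def2-TZVP//B3LYP-D3(BJ)/def2-SVP in the gas phase. The third brings a barrier of 10.5 kcal/mol above the separated molecules, in electronic energy at ωB97X-D/def2-TZVP//B3LYP-D3(BJ)/def2-SVP in the gas phase.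

What about the two ends of the path? For the geometry's own level, the calculation puts the step at a reaction energy of -61.7 kcal/mol between the separate, relaxed molecules of the two sides, in electronic energy at B3LYP-D3(BJ)/def2-SVP in the gas phase. The first single point brings a reaction energy of -63.5 kcal/mol between the separate, relaxed molecules of the two sides, in electronic energy at PBE0-D3(BJ)/def2-TZVP//B3LYP-D3(BJ)/def2-SVP in the gas phase. Next comes a reaction energy of -58.8 kcal/mol between the separate, relaxed molecules of the two sides, in electronic energy at ωB97M-V/def2-TZVP//B3LYP-D3(BJ)/def2-SVP in the gas phase. The third brings a reaction energy of -58.8 kcal/mol between the separate, relaxed molecules of the two sides, in electronic energy at ωB97X-D/def2-TZVP//B3LYP-D3(BJ)/def2-SVP in the gas phase.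

Now return to the barrier and set each single point against the geometry's own level, in the same sequence as before.

In electronic energy in the gas phase, the change from B3LYP-D3(BJ)/def2-SVP to PBE0-D3(BJ)/def2-TZVP//B3LYP-D3(BJ)/def2-SVP moves the barrier, counted from the separated molecules, by 0.4 kcal/mol: the two values count as about the same. Next, in electronic energy in the gas phase, the change from B3LYP-D3(BJ)/def2-SVP to ωB97M-V/def2-TZVP//B3LYP-D3(BJ)/def2-SVP raises the barrier, counted from the separated molecules, by 6.0 kcal/mol. For the third single point, in electronic energy in the gas phase, the change from B3LYP-D3(BJ)/def2-SVP to ωB97X-D/def2-TZVP//B3LYP-D3(BJ)/def2-SVP raises the barrier, counted from the separated molecules, by 6.6 kcal/mol.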